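What can be trusted before any calculation is the drawing: `CC[C:9]#[N+:4][CH2-:5].CC(C)/[CH:1]=[CH:3]\C>>CC[C:9]1=[N:4][CH2:5][C@@H:3](C)[C@H:1]1C(C)C`. An ethyl group sits on C9, and N4 carries the formal positive charge next to C5, a methylene end with the formal negative charge. On the other molecule an isopropyl group sits on C1 and a methyl group on C3.

The step drawn here, read from left to right, is a 1,3-dipolar cycloaddition of a nitrile ylide to an alkene.

Which bonds have to change? C9-C1 and C5-C3 form. C1-C3 drops to a single bond, and C9-N4 drops from a triple to a double bond. The product has a five-membered ring.

How high should the climb be? The forecaster reasoned that the dipole would be reactive, with high-lying frontier orbitals. The forecaster expected the methyl and isopropyl groups to weaken the main orbital interaction. It reasoned that substitution at both alkene carbons would add cost at both forming bonds. And how much energy should the step release? The forecaster reasoned that two pi bonds would be exchanged for two carbon-carbon sigma bonds, leaving a carbon-nitrogen double bond. It expected the charge-separated dipole to make this exchange strongly favourable. It thought that alkyl groups in the product would trim the gain only slightly.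

Any number needs its terms stated. Unless something else is named, an energy here is an electronic energy at ωB97M-V/def2-TZVP on geometries from B3LYP-D3(BJ)/def2-SVP in the gas phase and a barrier is counted from the separated molecules.

So what stands between the molecules and the saddle point? The calculation gives a 9.6 kcal/mol barrier above the separated molecules, in electronic energy at ωB97M-V/def2-TZVP//B3LYP-D3(BJ)/def2-SVP in the gas phase. The blind forecast of 14.0 kcal/mol for the barrier in electronic energy above the separated molecules at ωB97M-V/def2-TZVP//B3LYP-D3(BJ)/def2-SVP in the gas phase came out 4.4 kcal/mol too high.

Does the kind of energy change the answer? Zero-point energy brings a 10.9 kcal/mol barrier above the separated molecules, in electronic energy with zero-point energy at ωB97M-V/def2-TZVP//B3LYP-D3(BJ)/def2-SVP in the gas phase. Enthalpy comes next, with a 10.4 kcal/mol barrier above the separated molecules, in enthalpy at ωB97M-V/def2-TZVP//B3LYP-D3(BJ)/def2-SVP in the gas phase. Free energy opens with a 23.7 kcal/mol barrier above the separated molecules, in free energy (harmonic, 1 atm) at ωB97M-V/def2-TZVP//B3LYP-D3(BJ)/def2-SVP in the gas phase. The treatment of low modes then brings a 24.2 kcal/mol barrier above the separated molecules, in free energy (low modes after Grimme, 1 atm) at ωB97M-V/def2-TZVP//B3LYP-D3(BJ)/def2-SVP in the gas phase.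

The standard state of a dissolved species is the fixed concentration, the same for every species, at which its free energy is quoted. On that footing the low-mode treatment gives a 22.3 kcal/mol barrier above the separated molecules, in free energy (low modes after Grimme, 1 M) at ωB97M-V/def2-TZVP//B3LYP-D3(BJ)/def2-SVP in the gas phase.

Do these values hang on the method? One set of structures, the saddle point and the minima on both sides as optimised at B3LYP-D3(BJ)/def2-SVP, gives a barrier in electronic energy above the separated molecules in the gas phase of 6.8 kcal/mol at B3LYP-D3(BJ)/def2-SVP, 8.9 kcal/mol at B3LYP-D3(BJ)/def2-TZVP, 8.6 kcal/mol at M06-2X/6-311+G(d,p), 10.0 kcal/mol at M06-2X/def2-TZVP and 9.6 kcal/mol at ωB97M-V/def2-TZVP.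

What of a surrounding medium? Two solvents come last: at B3LYP-D3(BJ)/def2-SVP, in electronic energy, a conductor-like polarizable continuum model of acetonitrile in place of the gas phase raises the barrier, counted from the separated molecules, by 2.0 kcal/mol, and at B3LYP-D3(BJ)/def2-SVP, in electronic energy, a conductor-like polarizable continuum model of toluene in place of the gas phase raises the barrier, counted from the separated molecules, by 1.2 kcal/mol.

Where does the step lead? The path ends with a reaction energy that comes to -71.9 kcal/mol between the minima at the two ends of the path, in electronic energy at ωB97M-V/def2-TZVP//B3LYP-D3(BJ)/def2-SVP in the gas phase. The separated molecules show a reaction energy that comes to -75.5 kcal/mol between the separate, relaxed molecules of the two sides, in electronic energy at ωB97M-V/def2-TZVP//B3LYP-D3(BJ)/def2-SVP in the gas phase. The blind forecast of -52.0 kcal/mol for the reaction energy in electronic energy between the separate, relaxed molecules of the two sides at ωB97M-V/def2-TZVP//B3LYP-D3(BJ)/def2-SVP in the gas phase came out 23.5 kcal/mol too high.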